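Question: how does the exchange of a hydroperoxy group and a methyl group between two neighbouring carbons run along its computed path, where does its transition state lie, and how high is its barrier?

The reactant is `C[CH:4]([O:5]O)[CH:9](O)[CH3:7]` and the product is `C[CH:4]([CH3:7])[CH:9](O)[O:5]O`. As drawn, C4 carries a methyl group, a hydrogen and the hydroperoxy group, which is bound through O5. Its neighbour C9 carries a hydroxyl group, a hydrogen and the methyl carbon C7. C4 and C9 are bonded to each other on both sides of the arrow. Four bonds change. C4-O5 breaks and C9-O5 forms, so the hydroperoxy group moves from C4 to C9. C9-C7 breaks and C4-C7 forms, so the methyl group moves the opposite way. The reacting atoms C4, O5, C9 and C7 make up a ring of four atoms at the transition state.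

From the structures alone, the forecaster reasoned that a methyl group has no lone pair with which to bridge two carbons, so its shift should be costly. It reasoned that O5 could reach over with a lone pair while still bound to C4, so the oxygen side should run in front. The forecaster thought that C4 would then draw C7 over, so that C9-C7 would stretch before C4-C7 takes shape. It therefore expected a path in two phases under one barrier, oxygen bridging and then methyl transfer. The forecaster judged the two sides of the arrow to be alike in substitution, so the transition state should sit midway. The costly methyl bridge was the ground on which the forecaster guessed its barrier.

Two conventions come before the numbers. For the energies, unless something else is named, an energy here is an electronic energy at B3LYP-D3(BJ)/def2-SVP in the gas phase, and a barrier is counted from the minimum at the reactant end of the path. For the bonds, bond orders are Wiberg bond orders in the IAO basis and charges are IAO charges.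

Where on the path is the top? In the calculation, the transition state lies at 41% of the stretch of the path in which the bonds change. On its character, the blind forecast that the transition state would be central holds: judged by how far the bond changes have come, the transition state is central.

The place to look next is just past the top, where all four bonds of the ring can be compared side by side. The calculation finds that 50% into the stretch of the path in which the bonds change, the electronic energy at B3LYP-D3(BJ)/def2-SVP in the gas phase stands at 79.4 kcal/mol above the minimum at the reactant end of the path; C4-C7 is 1.95 Å long (bond order 0.63), C9-O5 is 2.36 Å long (0.19), C9-C7 is 2.13 Å long (0.21), C4-O5 is 2.33 Å long (0.07).

Which of the four bonds is still outstanding there is a matter of sequence. For the two bonds to O5, along the path C9-O5 lags behind C4-O5. For the methyl carbon against the incoming oxygen, along the path C4-C7 changes before C9-O5. So the guess that O5 would bridge the two carbons ahead of the methyl transfer does not hold. Now the two bonds to C7: the blind forecast that C9-C7 would change before C4-C7 along the path has the numbers leaning in its favour: the bond orders just past the top put C9-C7 ahead, though the lead is not wide enough on every measure for a firm call. The forecast that the path would run in two stages does not hold: along the path the bonds change in one stage.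

What remains is to see where O5 and C7 stand once the changes are over. 100% into the stretch of the path in which the bonds change, the electronic energy at B3LYP-D3(BJ)/def2-SVP in the gas phase stands at 13.0 kcal/mol above the minimum at the reactant end of the path; C4-C7 is 1.53 Å long (bond order 1.00), C9-O5 is 1.73 Å long (0.74), C9-C7 is 2.47 Å long (0.01), C4-O5 is 2.52 Å long (0.01).

Finally the height of the climb. The path itself has a barrier in electronic energy above the minimum at the reactant end of the path at B3LYP-D3(BJ)/def2-SVP in the gas phase that comes to 85.0 kcal/mol. Single points on the same geometries yield a barrier in electronic energy above the minimum at the reactant end of the path at ωB97M-V/def2-TZVP//B3LYP-D3(BJ)/def2-SVP in the gas phase that comes to 86.7 kcal/mol. As to the number named beforehand, the blind forecast of 48.0 kcal/mol for the barrier in electronic energy above the minimum at the reactant end of the path at B3LYP-D3(BJ)/def2-SVP in the gas phase was 37.0 kcal/mol too low.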